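The ring `COC(=O)[C:2]1=[CH:8]C[CH:4]=[CH:6]1` carries an ester group on C2. C2 is joined by a double bond to C8, and its other neighbour C6 is joined by a double bond to C4. A methylene links C8 and C4 and closes a ring of five carbons. Its partner `FC[CH:7]=[O:3]` is an aldehyde: C7 bears a fluoromethyl group and is joined by a double bond to O3.

Two bonds must form between these molecules, and the ends can be paired in two ways. The para paths join C4 to C7 and C8 to O3, as in `COC(=O)[C:2]1=[CH:8]C[CH:4]=[CH:6]1.FC[CH:7]=[O:3]>>COC(=O)[C:2]1=[CH:6][C@H:4]2C[C@@H:8]1[O:3][C@H:7]2CF`. The meta paths join C8 to C7 and C4 to O3, as in `COC(=O)[C:2]1=[CH:8]C[CH:4]=[CH:6]1.FC[CH:7]=[O:3]>>COC(=O)[C:2]1=[CH:6][C@H:4]2C[C@@H:8]1[C@@H:7](CF)[O:3]2`. In both drawings C7-O3, C2-C8 and C4-C6 drop to single bonds, and C2-C6 gains double-bond character. In each product C4 and C8 are linked by the methylene and by a bridge of O3 and C7. Each pairing comes in two shapes, endo and exo, and on all four paths the reacting atoms form a ring of six atoms at the transition state. The exo para path forms the same two bonds as the endo para path, and the exo meta path forms the same two as the endo meta path.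

From the structures alone, how should the four barriers line up? The forecaster reasoned that the ester would make C8 the electron-poor terminus and that C4 would stay the more nucleophilic one. It thought that C7 would be the electrophilic end of the aldehyde and O3 its electron-rich end. The para paths should then pair matched ends, and the meta paths should pair mismatched ones. The forecaster expected that both meta barriers would lie clearly above both para barriers. It reasoned that an endo fluoromethyl group would cost more than it gained. The exo path should then come slightly below the endo path within each pairing, and that gap should be smaller than the one between the pairings.

Energies are given in electronic energy at ωB97M-V/def2-TZVP//B3LYP-D3(BJ)/def2-SVP in the gas phase and a barrier is counted from the separated molecules, unless something else is named. The blind forecast that the barriers would rise in the order the exo para path, the endo para path, the exo meta path and the endo meta path does not hold: in rising order of the barrier in electronic energy above the separated molecules at ωB97M-V/def2-TZVP//B3LYP-D3(BJ)/def2-SVP in the gas phase: the endo para path, 15.9 kcal/mol; the endo meta path, 17.7 kcal/mol, and the exo para path, 17.7 kcal/mol, about the same; the exo meta path, 19.4 kcal/mol.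

What do the saddle points look like? By bond order is meant the Wiberg bond order in the IAO basis, at B3LYP-D3(BJ)/def2-SVP. Take the endo para path, with its carbon-carbon bond and its carbon-oxygen bond: C4-C7 stands at 51% of its change in bond order at the transition state of the endo para path, and C8-O3 stands at 40% of its change in bond order. The endo meta path has the other pairing: C8-C7 stands at 53% of its change in bond order at the transition state of the endo meta path, and C4-O3 stands at 36% of its change in bond order. The exo shapes come next. C4-C7 stands at 51% of its change in bond order at the transition state of the exo para path, and C8-O3 stands at 38% of its change in bond order. C8-C7 stands at 54% of its change in bond order at the transition state of the exo meta path, and C4-O3 stands at 33% of its change in bond order. For the average over both new bonds, the two forming bonds have made 45% of their change in bond order on average at the transition state of the endo para path, and the two forming bonds have made 43% of their change in bond order on average at the transition state of the exo meta path.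

Now the two endo paths, which share a shape and differ in their bonds. The endo para path is favoured over the endo meta path, of the paths computed. The barrier in electronic energy above the separated molecules at ωB97M-V/def2-TZVP//B3LYP-D3(BJ)/def2-SVP in the gas phase of the endo meta path lies 1.8 kcal/mol above that of the endo para path. Within the para pairing the shape is what differs, and there the barrier in electronic energy above the separated molecules at ωB97M-V/def2-TZVP//B3LYP-D3(BJ)/def2-SVP in the gas phase of the exo para path lies 1.8 kcal/mol above that of the endo para path. The whole series spans a range of 3.5 kcal/mol between the lowest and the highest value of the barrier in electronic energy above the separated molecules at ωB97M-V/def2-TZVP//B3LYP-D3(BJ)/def2-SVP in the gas phase in the series.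

Where do the saddle points stand along their paths? The transition state is central in all four paths. Which new bond stands further on in the meta pairing? At the transition state of the endo meta path, C4-O3 is less advanced than C8-C7, and C8-C7 is further along than C4-O3 at the transition state of the exo meta path. Each saddle point also carries a synchronicity. The endo shapes show a synchronicity of 0.88 at the transition state of the endo para path and a synchronicity of 0.81 at the transition state of the endo meta path. The exo shapes show a synchronicity of 0.86 at the transition state of the exo para path and a synchronicity of 0.76 at the transition state of the exo meta path.

Now the products. In rising order of the reaction energy in electronic energy between the separate, relaxed molecules of the two sides at ωB97M-V/def2-TZVP//B3LYP-D3(BJ)/def2-SVP in the gas phase: the endo para path, -15.0 kcal/mol, and the endo meta path, -14.9 kcal/mol, and the exo meta path, -14.8 kcal/mol, and the exo para path, -14.5 kcal/mol, about the same.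

There remain the same four saddle points at the level of the geometries. The endo shapes come to a barrier of 12.0 kcal/mol in electronic energy above the separated molecules at B3LYP-D3(BJ)/def2-SVP in the gas phase on the endo para path and a barrier of 12.4 kcal/mol in electronic energy above the separated molecules at B3LYP-D3(BJ)/def2-SVP in the gas phase on the endo meta path. The exo shapes come to a barrier of 13.7 kcal/mol in electronic energy above the separated molecules at B3LYP-D3(BJ)/def2-SVP in the gas phase on the exo para path and a barrier of 14.5 kcal/mol in electronic energy above the separated molecules at B3LYP-D3(BJ)/def2-SVP in the gas phase on the exo meta path.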